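A student asks: when people quote "the barrier" for this sulfur ring, which number do they mean?

Start with the drawing, `O=[N+]([O-])[C:8]1=[CH:3][CH2:5][S:1][CH:9]=[CH:6]1>>O=[N+]([O-])/[C:8]([CH:3]=[CH2:5])=[CH:6]/[CH:9]=[S:1]`, and see what sits around the reacting atoms. The ring on the left holds six atoms. The nitro group sits on C8, and C8 is joined to C3 and C6. C5 bears two hydrogens and is bonded to S1 and C3.

The step drawn here, read from left to right, is a six-electron ring opening of a 2H-thiopyran, in which the bond from sulfur to the saturated ring carbon breaks, to an open-chain thiocarbonyl compound with a cis middle double bond.

Reading the two sides of the drawing, S1-C5 breaks. C5-C3, C8-C6 and S1-C9 each rise to a double bond, while C3-C8 and C6-C9 each drop to a single bond.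

Before any calculation, the forecaster reasoned that sulfur would make a strong sigma bond to C5 but a weak pi bond to carbon. It thought that sulfur's larger, more diffuse orbitals would overlap poorly with carbon. The forecaster concluded that trading the sigma bond for the thiocarbonyl pi bond would carry a penalty, so the opening should be uphill. Conjugation along the open chain should repay only a little of that. For the climb, the forecaster thought the nitro group would leave the barrier roughly as for the parent thiopyran. Polarizable sulfur should bring it somewhat below an all-carbon cyclohexadiene opening.

Now to the question itself. As a convention, unless something else is named, barriers are counted from the reactant at its lowest located minimum and given in electronic energy, in the gas phase, at ωB97M-V/def2-TZVP//B3LYP-D3(BJ)/def2-SVP. For this saddle point the calculation arrives at a barrier that comes to 33.2 kcal/mol in electronic energy above the reactant at its lowest located minimum at ωB97M-V/def2-TZVP//B3LYP-D3(BJ)/def2-SVP in the gas phase. The blind forecast of 27.0 kcal/mol for the barrier in electronic energy above the reactant at its lowest located minimum at ωB97M-V/def2-TZVP//B3LYP-D3(BJ)/def2-SVP in the gas phase turned out 6.2 kcal/mol too low.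

That figure is bare electronic energy, so take the next kinds in turn. Adding zero-point energy leaves a barrier that comes to 31.8 kcal/mol in electronic energy with zero-point energy above the reactant at its lowest located minimum at ωB97M-V/def2-TZVP//B3LYP-D3(BJ)/def2-SVP in the gas phase. Passing to enthalpy gives a barrier that comes to 31.8 kcal/mol in enthalpy above the reactant at its lowest located minimum at ωB97M-V/def2-TZVP//B3LYP-D3(BJ)/def2-SVP in the gas phase. Free energy then yields a barrier that comes to 31.6 kcal/mol in free energy (harmonic, 1 atm) above the reactant at its lowest located minimum at ωB97M-V/def2-TZVP//B3LYP-D3(BJ)/def2-SVP in the gas phase.

One refinement concerns soft vibrations. The treatment of low modes after Grimme places each vibration's entropy between that of a harmonic oscillator and that of a free rotor, closer to the rotor the softer the vibration, while zero-point energy and enthalpy stay harmonic. With that treatment the step shows a barrier that comes to 31.6 kcal/mol in free energy (low modes after Grimme, 1 atm) above the reactant at its lowest located minimum at ωB97M-V/def2-TZVP//B3LYP-D3(BJ)/def2-SVP in the gas phase.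

The standard state is the last choice. Moving it, the harmonic treatment gives a barrier that comes to 31.6 kcal/mol in free energy (harmonic, 1 M) above the reactant at its lowest located minimum at ωB97M-V/def2-TZVP//B3LYP-D3(BJ)/def2-SVP in the gas phase. The low-mode treatment then gives a barrier that comes to 31.6 kcal/mol in free energy (low modes after Grimme, 1 M) above the reactant at its lowest located minimum at ωB97M-V/def2-TZVP//B3LYP-D3(BJ)/def2-SVP in the gas phase.

Where does the count begin? The path has a starting point of its own too, and there the step shows a barrier that comes to 33.2 kcal/mol in electronic energy above the minimum at the reactant end of the path at ωB97M-V/def2-TZVP//B3LYP-D3(BJ)/def2-SVP in the gas phase.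

Where does the step lead? The calculation finds a reaction energy that comes to 28.8 kcal/mol in electronic energy between the minima at the two ends of the path at ωB97M-V/def2-TZVP//B3LYP-D3(BJ)/def2-SVP in the gas phase. The opening also has a reaction energy that comes to 23.1 kcal/mol in electronic energy between the minima at the two ends of the path at B3LYP-D3(BJ)/def2-SVP in the gas phase. The open chain shows a reaction energy that comes to 25.3 kcal/mol in electronic energy between the reactant and the product, each at its lowest located minimum at ωB97M-V/def2-TZVP//B3LYP-D3(BJ)/def2-SVP in the gas phase. The blind forecast of 8.0 kcal/mol for the reaction energy in electronic energy between the reactant and the product, each at its lowest located minimum at ωB97M-V/def2-TZVP//B3LYP-D3(BJ)/def2-SVP in the gas phase turned out 17.3 kcal/mol too low.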